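How much energy stands between an aryl radical and the ring it closes?

`FC(F)(c1ccc(F)c([c:1]1)N(C[CH:7]=[CH2:8])C(=O)N[C@H](C)c1ccccc1)F>>c1ccc(cc1)[C@@H](C)NC(N1c2c(ccc(C(F)(F)F)[c:1]2[C@H:7]([CH2:8])C1)F)=O`

I read the drawing. C1 is the radical centre on the aryl ring. One ring neighbour of C1 carries the trifluoromethyl group. The other ring neighbour carries a nitrogen, and the fluorine stands on the next ring carbon beyond it. That same nitrogen holds the allyl group: a methylene, then C7, then the terminal methylene C8. This nitrogen also bonds to the carbonyl carbon. The second nitrogen on that carbon bears a hydrogen and the phenylethyl group.

The step is a closure of a five-membered ring by an aryl radical onto an allyl group.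

I count one new bond: C7-C1 forms. C8-C7 becomes a single bond. In the product, C8 is the radical centre and C7 is a ring stereocentre.

Two questions are open. How long is the forming bond at the saddle point? Has the double bond stretched there?

I take the geometry now. The calculation gives C7-C1 of length 2.33 Å in the transition structure, beside a C8-C7 separation of 1.34 Å in the transition state. I set C8-C7 at 1.33 Å at the path's start next to that. The other side of the step has C7-C1 of length 1.53 Å in the path's last minimum and C8-C7 at 1.48 Å at the product end of the path.

Now I turn to the energy, and numbers mean gas-phase electronic energy, measured from the minimum on the reactant side. The origin of energies and coordinates is OrbMol v2, which is a neural network potential.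

So what does the closure cost? For C1 to bond to C7, I pay a barrier that comes to 1.0 kcal/mol. The path was followed from a single initial conformer.

And where does the step land? I write down a reaction energy that comes to -33.3 kcal/mol between the minima at either end. The potential approximates ωB97M-V/def2-TZVPD.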